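How high is the barrier for `C[N:2](C)Cc1ccco1.C=C[CH2:7][Cl:4]>>C=C[CH2:7][N+:2](C)(C)Cc1ccco1.[Cl-:4]`, and what does its transition state look like?

On seeing these structures the forecaster reasoned that N2 should be somewhat less nucleophilic than the nitrogen of a trialkylamine, because the furan ring should pull electron density through the methylene. Before we follow that thought further, let us read what is drawn. As drawn, from left to right, this step is a Menshutkin reaction (an amine with an alkyl halide). Partner A is `C[N:2](C)Cc1ccco1`, which bears N2, and partner B is `C=C[CH2:7][Cl:4]`, which bears Cl4 and C7. N2 carries two methyl groups and a methylene that leads to the five-membered furan ring. C7 is the methylene of partner B; it is joined to Cl4 and to the carbon-carbon double bond. The new bond is N2-C7, and C7-Cl4 breaks. On the left N2 is neutral with three carbon neighbours. On the right it carries a formal positive charge with four carbon neighbours, and Cl4 stands alone as chloride.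

Now back to the forecaster's thinking. The forecaster reasoned that the allylic position should help the attack, because overlap of the forming and breaking bonds with the double bond would stabilise the transition state. In the forecaster's view, the polar medium should stabilise the developing charge separation and should reduce the barrier. The forecaster inferred one figure for the barrier from these points. For the geometry, the forecaster pictured C7-Cl4 stretched well beyond its normal length and N2-C7 still long, with a figure for each. It reasoned that the two bonds would be stretched by comparable amounts, and it judged that the transition state would be central.

Keep those expectations in view while we go through the calculation one item at a time: geometry first, then charges and bonding, then orbitals, and the energies at the end.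

Along the path the bonds change in one stage. For the bond that breaks, the optimised structures have C7-Cl4 measuring 1.86 Å at the reactant end of the path and C7-Cl4 measuring 2.29 Å at the transition state. The forecast of 2.40 Å for C7-Cl4 was 0.11 Å too long, which counts as a hit. For the bond that forms, they have N2-C7 measuring 1.53 Å at the product end of the path and N2-C7 measuring 2.42 Å at the transition state. The forecast of 2.10 Å for N2-C7 was 0.32 Å too short.

Lengths alone give only part of the answer to your question about the look of the transition state, so we need numbers on bonding as well. Here charges are IAO charges and bond orders are Wiberg bond orders in the IAO basis, at B3LYP-D3(BJ)/ma-def2-SVP (with p functions on hydrogen). Take the three reacting atoms one by one. The nitrogen appears as N2 with a charge of -0.24 e at the reactant end of the path and as N2 with a charge of -0.16 e at the transition state. The carbon under attack appears as C7 with a charge of -0.19 e at the reactant end of the path and as C7 with a charge of -0.09 e at the transition state. The chlorine appears as Cl4 with a charge of -0.21 e at the reactant end of the path and as Cl4 with a charge of -0.59 e at the transition state.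

Now the bonds themselves. The saddle point carries N2-C7 with a bond order of 0.21 and C7-Cl4 with a bond order of 0.49. N2-C7 has covered 22% of the way to its product bond order, and C7-Cl4 has covered 47% of the way to its product bond order. The two forming and breaking bonds have made 34% of their change in bond order on average, and the calculation reports a synchronicity of 0.63 at the transition state. The blind forecast that the transition state would be central does not hold: the transition state is early.

Which pairing of frontier orbitals lies closer in energy? The gap from the HOMO of partner B to the LUMO of partner A at B3LYP-D3(BJ)/ma-def2-SVP (with p functions on hydrogen), 7.4 eV, is larger than the gap from the HOMO of partner A to the LUMO of partner B at B3LYP-D3(BJ)/ma-def2-SVP (with p functions on hydrogen), 5.0 eV.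

That leaves the energies, which are what you asked about first. Energies are given in enthalpy at M06-2X/def2-TZVP//B3LYP-D3(BJ)/ma-def2-SVP (with p functions on hydrogen) in a conductor-like polarizable continuum model of acetonitrile, unless something else is named, and a barrier is counted from the complex of the two partners; the geometries were optimised in that medium too. Each partner has to pay for its change of shape, and the electronic distortion energy of partner A at B3LYP-D3(BJ)/ma-def2-SVP (with p functions on hydrogen) in a conductor-like polarizable continuum model of acetonitrile, 0.4 kcal/mol, is smaller than that of partner B, 12.6 kcal/mol. The 0.4 kcal/mol of electronic energy to distort partner A, the 12.6 kcal/mol of electronic energy to distort partner B and the electronic interaction energy of -10.0 kcal/mol between them add up to the barrier of 3.0 kcal/mol in electronic energy above the separated molecules at B3LYP-D3(BJ)/ma-def2-SVP (with p functions on hydrogen) in a conductor-like polarizable continuum model of acetonitrile. Across the whole step, the calculation has a reaction energy of -20.6 kcal/mol in enthalpy between the minima at the two ends of the path at M06-2X/def2-TZVP//B3LYP-D3(BJ)/ma-def2-SVP (with p functions on hydrogen) in a conductor-like polarizable continuum model of acetonitrile. Finally, the climb itself is a barrier in enthalpy above the complex of the two partners at M06-2X/def2-TZVP//B3LYP-D3(BJ)/ma-def2-SVP (with p functions on hydrogen) in a conductor-like polarizable continuum model of acetonitrile that comes to 13.6 kcal/mol. The blind forecast of 21.0 kcal/mol for the barrier in enthalpy above the complex of the two partners at M06-2X/def2-TZVP//B3LYP-D3(BJ)/ma-def2-SVP (with p functions on hydrogen) in a conductor-like polarizable continuum model of acetonitrile was 7.4 kcal/mol too high.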